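The forecaster could see the two drawn molecules, the product, the list of bonds that change and the question asked; it could see no energy, no optimised geometry and no bond order. To name the molecules, partner A is `[O-:3][N+:8]#[C:6]C1CC1`, which bears O3, C6 and N8, and partner B is `CO/[CH:4]=[CH:1]/C=O`, which bears C1 and C4. The whole step reads `C1CC1[C:6]#[N+:8][O-:3].CO/[CH:4]=[CH:1]/C=O>>CO[C@H:4]1[C:6](C2CC2)=[N:8][O:3][C@@H:1]1C=O`. In partner A a cyclopropyl ring is attached to C6, which is joined through N8 to the formally negative O3. In partner B the methoxy group stands on C4 and the aldehyde group on C1. Two bonds form, C6-C4 and O3-C1, and the product `CO[C@H:4]1[C:6](C2CC2)=[N:8][O:3][C@@H:1]1C=O` holds a ring of five atoms made of C4, C6, N8, O3 and C1. At the transition state the reacting atoms likewise form a ring of five atoms, with the aldehyde carbonyl group s-cis to the reacting C1-C4 double bond.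

From these structures the forecaster reasoned that both new bonds would be made in a single pass over one saddle point. It reasoned that the methoxy group pushes electrons into the double bond of the alkene while the aldehyde group pulls them out. That polarisation was expected to bring the frontier orbitals of the two molecules nearer to each other, so the addition should be easier than with an unsubstituted alkene. The cyclopropyl group was thought to do hardly anything beyond a slight stabilisation of its own molecule. On the energy itself, the forecaster argued that additions of this type to activated alkenes should need only a small climb in the gas phase, and that an electronic energy should lie somewhat under the corresponding free energy. As to geometry, the forecaster expected two unequal forming bonds. It reasoned that carbon-carbon bond formation usually runs in front in such additions, so the carbon-carbon distance should be the tighter one and the carbon-oxygen distance the more stretched one. The forecaster thought that the aldehyde group could spread out developing charge, so the inequality should be noticeable without being extreme. Both forming bonds were expected to remain much longer than in the product, with the two molecules only slightly bent, and the forecaster concluded that the saddle point would be early.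

The geometry comes before the energy. In the optimised saddle point the carbon-carbon contact appears as C6-C4 at 2.00 Å at the transition state, to be set beside C6-C4 at 1.52 Å at the product end of the path. The blind forecast of 2.22 Å for C6-C4 at the transition state was 0.22 Å too long. For the carbon-oxygen contact the optimised structure has O3-C1 at 2.35 Å, against O3-C1 at 1.43 Å at the product end of the path. On this second distance, the blind forecast of 2.40 Å for O3-C1 at the transition state was 0.05 Å too long, which counts as a hit.

How far have the bonds come by then? A convention is needed here: the bond orders are of Wiberg's kind, in the IAO basis and the charges are IAO charges, at B3LYP-D3(BJ)/def2-SVP. By that count C6-C4 has made 42% of its change in bond order at the transition state, and O3-C1 has made 22% of its change in bond order. Across the pair, the two forming bonds have made 32% of their change in bond order on average. Regarding the place of the saddle point on the path, the blind forecast that the transition state would be early holds: the saddle point is early.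

The energies remain, and their convention is this: what follows is electronic energy at ωB97M-V/def2-TZVP on geometries from B3LYP-D3(BJ)/def2-SVP in the gas phase wherever nothing else is named, with each barrier counted from the separated molecules. A decomposition is available at the level of the geometry, where the 23.0 kcal/mol of electronic energy to distort partner A, the 9.0 kcal/mol of electronic energy to distort partner B and the electronic interaction energy of -21.5 kcal/mol between them add up to the barrier of 10.5 kcal/mol in electronic energy above the separated molecules at B3LYP-D3(BJ)/def2-SVP in the gas phase. Between the two costs of bending, the electronic distortion energy of partner B at B3LYP-D3(BJ)/def2-SVP in the gas phase, 9.0 kcal/mol, is smaller than that of partner A, 23.0 kcal/mol. The product side is described by a reaction energy of -38.1 kcal/mol in electronic energy between the separate, relaxed molecules of the two sides at ωB97M-V/def2-TZVP//B3LYP-D3(BJ)/def2-SVP in the gas phase. With the single-point energies on the same geometries, the calculation arrives at a barrier of 16.0 kcal/mol in electronic energy above the separated molecules at ωB97M-V/def2-TZVP//B3LYP-D3(BJ)/def2-SVP in the gas phase. The blind forecast of 10.5 kcal/mol for the barrier in electronic energy above the separated molecules at ωB97M-V/def2-TZVP//B3LYP-D3(BJ)/def2-SVP in the gas phase was 5.5 kcal/mol too low.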